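`[Cl:7][C:6][Cl:3].CCOC(=O)[CH:1]=[C:8](C)C`

What sits at the reacting atoms, read straight off the drawing: an ester group on C1, two methyl groups on C8, two chlorine atoms on C6, in `[Cl:7][C:6][Cl:3].CCOC(=O)[CH:1]=[C:8](C)C>>CCOC(=O)[C@H:1]1[C@@:6]([Cl:7])([Cl:3])[C:8]1(C)C`.

As drawn, from left to right, this step is an addition of a singlet carbene to an alkene (cyclopropanation).

Left side first, two separate molecules. One is the carbene, whose carbon C6 has just two bonds as drawn, with no hydrogen on it and no formal charge. The other is the alkene, an ethyl ester whose carbonyl carbon is attached to C1. C1 carries one hydrogen and C8 carries none, which leaves the two ends of the C1-C8 double bond differently substituted. The carbon-oxygen double bond of the ester and the C1-C8 double bond are linked through one single bond.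

Right side, one molecule: the product holds one ring, made of three carbon atoms, and the ethyl ester is still attached to that ring. Two bonds are new, C6-C1 and C6-C8, and both start from the same carbon, one to each end of the alkene. C6 has four bonds on this side. No drawn bond is gone outright, but C1-C8 drops to a single bond. C1 is the one stereocentre in the product as drawn, and the left side has none.

Energies, geometries and harmonic frequencies alike come from B3LYP-D3(BJ)/def2-SVP, gas phase; throughout this class two molecules become one; both reaction energies are taken between the separate, relaxed molecules of the two sides, the reactant side's energy being taken off the product side's; each species counts as an ideal gas at 1 atm, 298.15 K.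

In electronic energy the reaction energy is -66.7 kcal/mol, in free energy -49.5 kcal/mol: this step's correction comes to +17.2 kcal/mol.

By itself the entropy term is +14.2 kcal/mol: of two molecules' translation and rotation only one molecule's is left in the product; the rest of the correction, +3.0 kcal/mol, is zero-point energy and thermal enthalpy.

For the 22,021 computed steps of whatever class in which two molecules become one, the largest with 28 non-hydrogen atoms, the median correction is +18.1 kcal/mol, four in five from +16.1 kcal/mol to +19.7 kcal/mol; for a similar step of a class not counted here: add 18.1 kcal/mol to its electronic reaction energy; margin 2.0 kcal/mol. That margin comes from the classes counted, most of them cycloadditions, and does not hold for every class: many steps that join two molecules add only about 15 kcal/mol.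

In this one class 134 steps are counted: median correction +16.7 kcal/mol, four fifths of them between +16.1 kcal/mol and +17.2 kcal/mol; the step told here stands at the upper end of that range.

To estimate the reaction energy in free energy of a further step of this class, add 16.7 kcal/mol to its electronic reaction energy and allow 0.6 kcal/mol, as far as that range reaches from the median; what the margin covers is the correction's spread, not the error of a reaction energy.

On this step the coarser rule gives -48.6 kcal/mol against -49.5 kcal/mol computed: 0.9 kcal/mol apart, inside the coarser rule's margin of 2.0 kcal/mol.

The class's rule, worked likewise: -66.7 kcal/mol plus 16.7 kcal/mol gives -50.0 kcal/mol, 0.5 kcal/mol from the computed -49.5 kcal/mol, inside the class's margin of 0.6 kcal/mol; here the class's rule comes nearer.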